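When a three-atom chain, a carbon and two nitrogens in a row, meets a ring double bond that carries a propyl group, which way round do the two join?

Let us start with what the two ways of joining have in common. Both begin from the same pair of molecules, `[CH:7]#[N+:3][NH-:4]` and `CCC[C:5]1=[CH:8]CCCC1`. In the chain molecule, C7 carries a hydrogen and is triple-bonded to N3, which bears the positive formal charge. N3 is bonded to N4, which carries a hydrogen and the negative formal charge. The ring molecule is a six-membered ring that holds the double bond C5-C8, with the propyl group on C5 and a hydrogen on C8.

Either way, the two outer atoms of the chain, C7 and N4, each take one carbon of the double bond. Two bonds form. C5-C8 drops to a single bond, and C7-N3 goes from triple to double as drawn. The formal charges of the chain are gone in the product, and N4 keeps its hydrogen. Each product has a new five-membered ring holding C7, N3, N4, C5 and C8, fused to the old six-membered ring along C5-C8. C5 carries no hydrogen in either product. At the transition state of each path, the reacting atoms form a ring of five atoms.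

The fork lies in which outer atom of the chain meets which carbon. On the path named for the propyl-bearing carbon at nitrogen, `[CH:7]#[N+:3][NH-:4].CCC[C:5]1=[CH:8]CCCC1>>CCC[C@:5]12CCCC[C@H:8]1[CH:7]=[N:3][NH:4]2`, C7-C8 and N4-C5 form, and the carbon with the propyl group ends up bonded to N4. On the path named for the propyl-bearing carbon at carbon, `[CH:7]#[N+:3][NH-:4].CCC[C:5]1=[CH:8]CCCC1>>CCC[C@:5]12CCCC[C@H:8]1[NH:4][N:3]=[CH:7]2`, C7-C5 and N4-C8 form, and that same carbon ends up bonded to C7. How far have these new bonds come at each transition state? How high is each barrier? And what tells the two transition states apart?

Before following the bonds, one note on terms: the charges are IAO charges and the bond orders are of Wiberg's kind, in the IAO basis, at B3LYP-D3(BJ)/def2-SVP. Now take the pair C7-C8 and N4-C5 as the two molecules approach. C7-C8 stands at 31% of its change in bond order at the transition state of the propyl-bearing carbon at nitrogen path, and N4-C5 stands at 21% of its change in bond order. Now the rival pair, C7-C5 and N4-C8: C7-C5 stands at 32% of its change in bond order at the transition state of the propyl-bearing carbon at carbon path, and N4-C8 stands at 23% of its change in bond order. As for the place of these saddle points along the way, the transition state is early in both paths.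

With both transition states in view, the energies can come in. Unless something else is named, barriers are counted from the separated molecules and given in electronic energy, in the gas phase, at ωB97M-V/def2-TZVP//B3LYP-D3(BJ)/def2-SVP. Both paths start from the same pair of molecules. The barrier in electronic energy above the separated molecules at ωB97M-V/def2-TZVP//B3LYP-D3(BJ)/def2-SVP in the gas phase on the propyl-bearing carbon at carbon path, 11.6 kcal/mol, and that on the propyl-bearing carbon at nitrogen path, 11.5 kcal/mol, are about the same. As a gap, the barrier in electronic energy above the separated molecules at ωB97M-V/def2-TZVP//B3LYP-D3(BJ)/def2-SVP in the gas phase of the propyl-bearing carbon at nitrogen path and that of the propyl-bearing carbon at carbon path lie 0.1 kcal/mol apart, which counts as about the same. The propyl-bearing carbon at nitrogen path and the propyl-bearing carbon at carbon path lie too close to name a winner.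

What sets the two transition states apart? Start with the two outer atoms of the chain and the charges they carry: the two paths are about the same in the charge on C7 and the charge on N4, all at the transition state. The other two reacting atoms are C5 and C8, the carbons of the old double bond. One path shows a charge of -0.16 e on C8 at the transition state of the propyl-bearing carbon at nitrogen path and a charge of 0.04 e on C5. The rival path shows a charge of -0.12 e on C8 at the transition state of the propyl-bearing carbon at carbon path and a charge of 0.00 e on C5.

What of the two products? The reaction energy in electronic energy between the separate, relaxed molecules of the two sides at ωB97M-V/def2-TZVP//B3LYP-D3(BJ)/def2-SVP in the gas phase on the propyl-bearing carbon at nitrogen path, -67.3 kcal/mol, is lower than that on the propyl-bearing carbon at carbon path, -66.2 kcal/mol. Last, a second look at the two barriers: the barrier in electronic energy above the separated molecules at B3LYP-D3(BJ)/def2-SVP in the gas phase on the propyl-bearing carbon at carbon path, 7.8 kcal/mol, and that on the propyl-bearing carbon at nitrogen path, 7.4 kcal/mol, are about the same.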